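`C[C:1](C)([CH:6]=O)[C:7](=O)[CH2:4]N`

A: The forecaster thought first of a ring: the reacting carbons C1, C7, C4 and C6 would have to close up into a cycle of four, with the changes happening all at once. The starting molecule is `C[C:1](C)([CH:6]=O)[C:7](=O)[CH2:4]N`.

B: Let me read the drawing before we go on. C1 is the quaternary carbon, carrying two methyl groups, the formyl carbon C6 and the ketone carbon C7. C7 in turn carries the aminomethyl carbon C4. What has to happen?

A: C4-C7 breaks, C1-C6 breaks, and C4-C6 forms. The formyl group thereby passes to the aminomethyl carbon, which gives `NCC=O`. What is left of C1 and C7 is `C[C:1](C)=[C:7]=O`, where C1-C7 rises to a double bond.

B: And how did the forecaster get from that to a height?

A: The forecaster reasoned that no proton transfer would ease the exchange. It reasoned that a four-center swap of carbon-carbon bonds should be orbitally unfavourable and should cost a great deal. The forecaster thought the amino group and the two methyl groups might help somewhat, but it thought that they could not repair the basic geometry.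

B: Where along the path did it expect the saddle point?

A: The forecaster judged the ketene to be a costly product, so it expected little driving force either way. On that reasoning the transition state should lie midway. It also expected C4-C6 and C4-C7 to be considerably stretched there.

B: Then geometry next. What do the bonds look like before anything moves?

A: The optimised reactant has a C4-C7 distance of 1.53 Å at the reactant end of the path and a C1-C6 distance of 1.53 Å.

B: And C4-C7 at the top?

A: The saddle point shows a C4-C7 distance of 2.31 Å at the transition state. On that separation, the forecast of 2.15 Å for C4-C7 came out 0.16 Å too short.

B: The new bond?

A: For it the calculation finds a C4-C6 distance of 1.93 Å, on the way to a C4-C6 distance of 1.52 Å at the product end of the path. The blind forecast of 2.10 Å for C4-C6 at the transition state came out 0.17 Å too long.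

B: That leaves the other breaking bond, the one from the quaternary carbon to the formyl carbon. How does it compare with the two you named?

A: Within the four-atom ring, C4-C7 at the transition state, 2.31 Å, is longer than C1-C6, 1.77 Å, and C1-C6 at the transition state, 1.77 Å, is shorter than C4-C6, 1.93 Å.

B: Lengths are one measure. How far has each bond come by its bond order?

A: A word on definitions: bond orders are Wiberg bond orders in the IAO basis and charges are IAO charges. By that measure C4-C7 stands at 81% of its change in bond order at the transition state, C4-C6 stands at 55% of its change in bond order, and C1-C6 stands at 38% of its change in bond order.

B: What about the bond that stays, between C1 and C7?

A: The computed structure has C1-C7 with a bond order of 1.18.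

B: Does the sequence along the path say the same about the two breaking bonds?

A: Following the path, along the path C4-C7 changes before C1-C6, and the path runs in one stage.

B: Do the charges shift on the carbons that part?

A: The ketone carbon goes from C7 with a charge of 0.36 e at the reactant end of the path to C7 with a charge of 0.46 e at the transition state. The aminomethyl carbon goes from C4 with a charge of -0.17 e at the reactant end of the path to C4 with a charge of -0.24 e at the transition state.

B: Now put the three bonds into one figure. Where does the saddle point stand overall?

A: In the calculation, on average the three forming and breaking bonds stand at 58% of their change in bond order. As to its place on the path, the blind forecast that the transition state would be central holds: the transition state is central.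

B: Now the energies. Under which convention?

A: The convention is this: what follows is electronic energy at B3LYP-D3(BJ)/def2-SVP in the gas phase wherever nothing else is named, with each barrier counted from the minimum at the reactant end of the path. Between the two ends there is a reaction energy in electronic energy between the minima at the two ends of the path at B3LYP-D3(BJ)/def2-SVP in the gas phase that comes to 22.3 kcal/mol. At this level the reaction lies further uphill than the forecaster's guess of little driving force either way.

B: Do other functionals on the same structures give a different climb?

A: One of them yields a barrier of 77.4 kcal/mol in electronic energy above the minimum at the reactant end of the path at M06-2X/def2-TZVP//B3LYP-D3(BJ)/def2-SVP in the gas phase. The other yields a barrier of 78.8 kcal/mol in electronic energy above the minimum at the reactant end of the path at ωB97M-V/def2-TZVP//B3LYP-D3(BJ)/def2-SVP in the gas phase.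

B: And the value that belongs to the geometry itself?

A: There the four-center exchange carries a barrier of 75.8 kcal/mol in electronic energy above the minimum at the reactant end of the path at B3LYP-D3(BJ)/def2-SVP in the gas phase. Against this, the blind forecast of 60.0 kcal/mol for the barrier in electronic energy above the minimum at the reactant end of the path at B3LYP-D3(BJ)/def2-SVP in the gas phase came out 15.8 kcal/mol too low.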